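We begin with the bonds, and the step on the board is `CC(C)C[C:1]([C-:8](C#N)[N+:2](C)=[CH2:7])=[O:5]>>CC(C)C[C:1]1=[C:8](C#N)[N:2](C)[CH2:7][O:5]1`. C7-O5 forms, and the drawing has no single bond that breaks. The double bonds are another matter: N2-C7 drops to a single bond, C1-O5 drops to a single bond, and C8-C1 rises to a double bond.

The step drawn here, read from left to right, is a ring closure of an acyl azomethine ylide to a 4-oxazoline.

Let us read the left side atom by atom. C1 is the carbonyl carbon, with O5 double-bonded to it and a branched chain of four carbons as its other substituent. C8 is bonded to C1, carries the cyano group and bears the formal negative charge. N2 is bonded to C8, carries a methyl group and bears the formal positive charge. C7 is the methylene end, double-bonded to N2. So the two atoms that must meet are O5 and C7, and they are linked on the left through C1, C8 and N2.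

Now the right side. The ring drawn there has five members. Walking round it, we meet O5, C1, C8, N2 and C7. The cyano group stays on C8, the methyl group stays on N2, and the branched chain stays on C1. The formal charges of the left side are gone.

We need two conventions on the board. For the energies, unless something else is named, an energy here is an electronic energy at B3LYP-D3(BJ)/def2-SVP in the gas phase, and a barrier is counted from the minimum at the reactant end of the path. For the bonds, bond orders are Wiberg bond orders in the IAO basis.

With those agreed, we go along the path from the reactant end, and the atoms to watch are C7 and O5. Where does the transition state lie? The transition state comes at 48% of the stretch of the path in which the bonds change. Our eyes stay on C7-O5 at this spot: 48% into the stretch of the path in which the bonds change, the electronic energy at B3LYP-D3(BJ)/def2-SVP in the gas phase stands at 9.2 kcal/mol above the minimum at the reactant end of the path; C7-O5 is 2.05 Å long (bond order 0.37).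

How high is the barrier? The calculation finds a 9.2 kcal/mol barrier in electronic energy above the minimum at the reactant end of the path at B3LYP-D3(BJ)/def2-SVP in the gas phase. Beside it stands a 7.3 kcal/mol barrier in electronic energy above the minimum at the reactant end of the path at ωB97M-V/def2-TZVP//B3LYP-D3(BJ)/def2-SVP in the gas phase.

How far has the bond change come at the transition state? Judged by how far the bond change has come at the transition state, 33% (under 40% early, over 60% late), the transition state is early; the per cent of the stretch says where it lies on the way, which is another measure. The path has a single stage.

Where along the stretch does the new bond reach its midpoint? C7-O5 is half changed at 62% of the stretch of the path in which the bonds change.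

We go on along the path and look at C7-O5 once again: 99% into the stretch of the path in which the bonds change, the electronic energy at B3LYP-D3(BJ)/def2-SVP in the gas phase stands at 1.6 kcal/mol below the minimum at the reactant end of the path; C7-O5 is 1.50 Å long (bond order 0.86). For the step as a whole we write down a reaction energy of -3.4 kcal/mol in electronic energy between the minima at the two ends of the path at B3LYP-D3(BJ)/def2-SVP in the gas phase.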